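Which bonds change in the step `O=[C:4]1[CH2:9][C@@H:6](c2ccoc2)[O:2]1>>O=[C:4]=[O:2].c1cc([CH:6]=[CH2:9])co1`, and what barrier does the calculation give for it? As drawn, from left to right, this step is a loss of carbon dioxide from a beta-lactone ([2+2] cycloreversion to an alkene). The bonds to break are C9-C4 and C6-O2, and the drawing has no new bond between atoms that stand apart in the reactant. The reactant `O=[C:4]1[CH2:9][C@@H:6](c2ccoc2)[O:2]1` is a beta-lactone whose four-membered ring runs O2, C4, C9, C6 and back to O2. C4 is the carbonyl carbon of the lactone and carries the exocyclic oxygen as well as O2. C9 is a methylene carbon bonded to C4 and C6. C6 carries one hydrogen and a furan ring, is bonded to O2, and is drawn as a stereocentre. The furan ring is attached through a carbon that has no bond to the furan oxygen. O2-C4 rises to a double bond, which gives carbon dioxide, `O=[C:4]=[O:2]`, with C4 at its centre. C9-C6 rises to a double bond, which gives `[CH2:9]=[CH:6]c1ccoc1`, a furan with a vinyl group made of C6 and C9. The level is B3LYP-D3(BJ)/def2-SVP throughout, and the kind of energy is electronic; a solvent model enters by single points alone, on the geometries optimised in the gas phase; the zero of every barrier is the reactant at its lowest located minimum. The barrier of this step is 30.0 kcal/mol in the gas phase, 23.6 kcal/mol in a conductor-like polarizable continuum model of acetonitrile: the change of medium shifts the barrier by -6.4 kcal/mol. Across the 172 steps counted in this class, eight of ten shifts lie from -6.8 kcal/mol to -0.6 kcal/mol, around a median of -4.1 kcal/mol; this step is one of the counted; it lies within that span. Where a further step of this class comes in, to get the barrier in the conductor-like model of acetonitrile, take 4.1 kcal/mol off the one in the gas phase; the margin that goes with the estimate is 3.5 kcal/mol, the span's greatest distance from the median; the margin is on the shift alone, not on how true the continuum model is; with 3.5 kcal/mol of margin on 4.1 kcal/mol, eight cases of ten share the sign of the shift, while its size runs from -6.8 kcal/mol to -0.6 kcal/mol. Carried out on this step, the rule gives 30.0 kcal/mol less 4.1 kcal/mol, that is 25.9 kcal/mol, and the calculation in the conductor-like model of acetonitrile has 23.6 kcal/mol; the gap, 2.3 kcal/mol, lies inside the margin; without the 4.1 kcal/mol of the rule the gap is 6.4 kcal/mol.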